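The forecaster saw the drawn structures, the bonds that change, the level and the medium. It saw no number from the calculation, so every length and every energy had to be reasoned from the drawing alone.

What is on the page? The reaction as drawn is `Cl[C:3]#[N+:5][N-:6]c1ccccc1.C1CC1[CH:9]=[CH2:2]>>Cl[C:3]1=[N:5][N:6](c2ccccc2)[C@H:9](C2CC2)[CH2:2]1`. As drawn, from left to right, this step is a 1,3-dipolar cycloaddition of a nitrile imine to an alkene. Partner A is `Cl[C:3]#[N+:5][N-:6]c1ccccc1`, which bears C3, N5 and N6, and partner B is `[CH2:2]=[CH:9]C1CC1`, which bears C2 and C9.

Which atoms are bonded to what? In partner A, chlorine sits on C3, a triple bond joins C3 to N5, and N6 bears the phenyl ring. N5 is drawn with a formal plus charge and N6 with a formal minus charge. In partner B, C2 is the methylene end of the double bond, and C9 bears one hydrogen and the cyclopropyl ring.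

Which bonds have to change? Two bonds form, C3-C2 and N6-C9, and a five-membered ring closes. That ring holds C3, N5, N6, C9 and C2. C2-C9 drops to a single bond, and C3-N5 is drawn double in the product. Chlorine stays on C3, the phenyl ring stays on N6, and the cyclopropyl ring stays on C9.

How long should the two new bonds be at the transition state? The forecaster pictured the cyclopropyl group at C9 as a mild donor and as an obstacle. It reasoned that this group would hold back the bond forming at that carbon. Any positive character building on C9 should be eased by the adjacent ring, and C3-C2 should therefore be the shorter of the two bonds.

Where on the path should the transition state stand? The forecaster reasoned that a step trading two pi bonds for two strong sigma bonds would be strongly exothermic. It concluded that the transition state should be early, with both new bonds still long.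

How high should the barrier be? The forecaster thought the dipole reactive. Chlorine on C3 was thought to lower the dipole's empty orbital, and the phenyl ring on N6 was thought to leave the approach to the alkene open. Dispersion between the aryl ring and the alkene should lower the barrier further. The forecaster inferred its barrier above the separated molecules from these points.

What does the calculation make of the step? The path has a single stage. At the transition state the reacting atoms form a ring of five atoms.

Which motion carries the system across the saddle point? The optimised structure has a single imaginary frequency of 188i cm-1. C3-C2 makes up 73% of the stretching of the two forming bonds in the imaginary mode, and N6-C9 makes up 27% of the stretching of the two forming bonds in the imaginary mode.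

How long are the new bonds at that point? The optimised saddle point has C3-C2 at 2.42 Å at the transition state. The forecast of 2.20 Å for C3-C2 proved 0.22 Å too short. The path ends with C3-C2 at 1.51 Å at the product end of the path.

The second new bond comes next, and the calculation has N6-C9 at 2.64 Å at the transition state. The forecast of 2.45 Å for N6-C9 proved 0.19 Å too short. The ring closes with N6-C9 at 1.49 Å at the product end of the path.

The next question needs a measure. By bond order is meant the Wiberg bond order in the IAO basis, by charge the IAO charge, at B3LYP-D3(BJ)/def2-SVP. How far have the bonds come at the saddle point? The forming bonds carry a bond order of 0.19 for C3-C2 at the transition state and a bond order of 0.12 for N6-C9. The three bonds of the partners stand at a bond order of 2.02 for C3-N5, a bond order of 1.74 for C2-C9 and a bond order of 1.42 for N5-N6. C3-C2 has covered 18% of the way to its product bond order, and N6-C9 has covered 12% of the way to its product bond order. The two forming bonds have made 15% of their change in bond order on average. The blind forecast that the transition state would be early holds: this is an early transition state.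

Does charge pass between the partners? Partner A has taken up 0.03 e of charge at the transition state, and partner B has given up 0.03 e of charge at the transition state.

What remains is the energy. Energies are given in electronic energy at B3LYP-D3(BJ)/def2-TZVP//B3LYP-D3(BJ)/def2-SVP in the gas phase and a barrier is counted from the separated molecules, unless something else is named. The step as a whole comes with a -64.0 kcal/mol reaction energy in electronic energy between the separate, relaxed molecules of the two sides at B3LYP-D3(BJ)/def2-TZVP//B3LYP-D3(BJ)/def2-SVP in the gas phase.

How high is the climb? One figure for the step is a 3.4 kcal/mol barrier in electronic energy above the complex of the two partners at B3LYP-D3(BJ)/def2-TZVP//B3LYP-D3(BJ)/def2-SVP in the gas phase. The second figure is a -1.1 kcal/mol barrier in electronic energy above the separated molecules at B3LYP-D3(BJ)/def2-TZVP//B3LYP-D3(BJ)/def2-SVP in the gas phase. The blind forecast of 10.5 kcal/mol for the barrier in electronic energy above the separated molecules at B3LYP-D3(BJ)/def2-TZVP//B3LYP-D3(BJ)/def2-SVP in the gas phase proved 11.6 kcal/mol too high. The separated molecules first bind to a complex that lies 4.5 kcal/mol below them; the saddle point lies above that complex and below the separated molecules: hence the minus sign. On the same geometries the more reliable ωB97M-V/def2-TZVP gives this step a reaction energy of -77.2 kcal/mol.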